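Here is the step on the board: `O=C1NC[CH2:1][CH2:9][NH:2]1>>O=C(NC[CH3:1])[NH+:2]=[CH-:9]`. What sits on the reacting atoms? You can read it off the drawing: C9 is a methylene group of the ring, bonded on one side to N2 and on the other to C1, and C1 is a methylene group as well. N2 carries one hydrogen and is bonded to the carbonyl carbon. A carbon-hydrogen bond forms, a carbon-carbon bond breaks, a carbon-hydrogen bond breaks and a carbon-nitrogen single bond becomes a double bond: this pattern the step shares with the other members of its class, steps that start from one molecule, all from two public data sets, all recomputed alike. In the steps of one class the same bonds change and the same ones share an atom; the members have at most 10 non-hydrogen atoms. What is this molecule? You are looking at `O=C1NC[CH2:1][CH2:9][NH:2]1`, a cyclic urea: a six-membered ring in which the carbonyl carbon stands between two nitrogens, with three methylene groups completing the ring. Now follow the named atoms. H9 is one of the two hydrogens on C9. C9-H9 breaks and C1-H9 forms in the same step, and C9-C1 breaks, which opens the ring. N2-C9 rises to a double bond. What is new in the product, `[CH-:9]=[NH+:2]C(=O)NC[CH3:1]`? It is an open chain: C1 is now a methyl end bearing the former H9, the tail of an ethyl group on the other nitrogen. N2 bears a formal positive charge, and C9, with one hydrogen left, bears a formal negative charge. The geometries come from B3LYP-D3(BJ)/def2-SVP; the barriers, electronic energies in the gas phase, count from the minimum at the reactant end of the path. The barrier of this step: 86.0 kcal/mol at B3LYP-D3(BJ)/def2-SVP; 88.6 kcal/mol at ωB97M-V/def2-TZVP; the move, +2.6 kcal/mol. Its class, 94 steps computed alike, has a median of +5.3 kcal/mol for that change, with eight of ten from +0.8 kcal/mol to +9.3 kcal/mol: this step lies inside that span. The barrier at ωB97M-V/def2-TZVP of a next step computed alike is estimated by its barrier at B3LYP-D3(BJ)/def2-SVP with the class's median added, give or take 4.5 kcal/mol: it held in eight of ten or more of these steps. Left as it stands, this step's 86.0 kcal/mol at B3LYP-D3(BJ)/def2-SVP lies 2.6 kcal/mol from its barrier at ωB97M-V/def2-TZVP; with the median added the sum reads 91.3 kcal/mol and misses by 2.7 kcal/mol: within the allowance; on this step the median added makes the miss larger, not smaller. This step is one of the 94 steps counted.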